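The question is what barrier and what transition state belong to the step `N#[C:8][CH2:1]/[CH:7]=[N:3]/O>>N#[C:8][N:3](O)[CH:7]=[CH2:1]`.

The forecaster could see the two structures, the bonds that change, the level of theory and the medium, and it could see no number of the calculation. The structures show the following. In the reactant C8, the carbon of the cyano group, is bonded to C1, C1 is bonded to C7, and C7 is doubly bonded to N3, which carries the hydroxyl group. In the product C8 is bonded to N3, which now holds both the hydroxyl and the cyano group, and C1 and C7 are doubly bonded. So N3-C8 forms, C1-C8 breaks, C1-C7 rises to a double bond and C7-N3 drops to a single bond.

The forecaster assumed that the cyano group would migrate as an intact unit while the double bond would relocate along the chain. The forecaster pictured a bridged, roughly four-membered arrangement with C8 partly bonded to both termini. It reasoned that orbital overlap in such an arrangement would be poor. The forecaster thought that the cyano group could reach both termini at once through its linear pi system. It concluded that the barrier would be high all the same. The forecaster reasoned that both partial bonds would be clearly stretched and that C1-C8 would stay the longer of the two because a carbon-carbon bond would start out longer. It concluded that the transition state would be central because the migrating group should stand roughly midway between the termini.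

The height of the barrier comes first. Barriers are counted from the minimum at the reactant end of the path; unless something else is named they are given in electronic energy, in the gas phase, at M06-2X/def2-TZVP//B3LYP-D3(BJ)/def2-SVP. In the calculation, keeping the structures of the saddle point and of the minima on both sides as B3LYP-D3(BJ)/def2-SVP gave them, the barrier in electronic energy above the minimum at the reactant end of the path in the gas phase is 72.2 kcal/mol at B3LYP-D3(BJ)/def2-SVP, 76.4 kcal/mol at ωB97M-V/def2-TZVP and 76.1 kcal/mol at M06-2X/def2-TZVP. The blind forecast of 48.0 kcal/mol for the barrier in electronic energy above the minimum at the reactant end of the path at M06-2X/def2-TZVP//B3LYP-D3(BJ)/def2-SVP in the gas phase lies 28.1 kcal/mol under the calculated value. The same calculation assigns the step a reaction energy of 21.5 kcal/mol in electronic energy between the minima at the two ends of the path at M06-2X/def2-TZVP//B3LYP-D3(BJ)/def2-SVP in the gas phase.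

Next come the two bonds that change at C8. The bond to be broken starts out as C1-C8 measuring 1.46 Å at the reactant end of the path. The optimised saddle point has C1-C8 measuring 1.92 Å at the transition state. The forecast of 2.12 Å for C1-C8 is 0.20 Å longer than the calculated value. The new bond ends up as N3-C8 measuring 1.34 Å at the product end of the path. The saddle point has N3-C8 measuring 1.48 Å at the transition state. The forecast of 2.02 Å for N3-C8 is 0.54 Å longer than the calculated value.

The saddle point carries a single imaginary frequency of 642i cm-1, and the path has a single stage. C1-C8 makes up 84% of the stretching of the two forming and breaking bonds in the imaginary mode, and N3-C8 makes up 16% of the stretching of the two forming and breaking bonds in the imaginary mode.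

The remaining question is the look of the transition state. The charges are IAO charges and the bond orders are of Wiberg's kind, in the IAO basis, at B3LYP-D3(BJ)/def2-SVP. The computed structure has a bond order of 0.87 for N3-C8 at the transition state and a bond order of 0.50 for C1-C8. Along the chain it has a bond order of 1.26 for C1-C7 and a bond order of 1.48 for C7-N3. The chain end that gives up the cyano group appears as C1 with a charge of -0.28 e at the reactant end of the path and as C1 with a charge of -0.38 e at the transition state. The end that receives it appears as N3 with a charge of -0.09 e at the reactant end of the path and as N3 with a charge of 0.10 e at the transition state. N3-C8 stands at 75% of its change in bond order, and C1-C8 stands at 53% of its change in bond order. N3-C8 is further along than C1-C8 at the transition state. The two forming and breaking bonds have made 64% of their change in bond order on average at the transition state. The blind forecast that the transition state would be central does not hold: the saddle point is late.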